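Here is the reaction as drawn, and I want you to read it with me: `C(CC1[C@H](C)C[C@@H]([C@H]2[C@@H](OC([C:8]2=[CH2:1])=O)C=1)OC(CC)=O)C(=O)C.C[C:6](C)C>>[C@@H]12[C@@H](OC(=O)CC)C[C@@H](C)C(CCC(=O)C)=C[C@@H]2OC([C:8]1[CH2:1][C:6](C)(C)C)=O`. What sits on the reacting atoms? C1 is a methylene carbon, carrying two hydrogens and joined by a double bond to C8. C8 is a ring atom of the lactone, bonded to the carbonyl carbon of that ring and to a ring carbon that bears one hydrogen. The lactone ring has five atoms. It is fused to a ring of seven carbons, which carries an ester group, a methyl group and a side chain ending in a ketone. On the other side you have C6, the radical centre of the tert-butyl radical, with three methyl groups on it.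

As drawn, the step is an addition of a carbon radical at the unsubstituted end of an alkene that bears a carbonyl group. Which bonds change? One bond forms, C1-C6, and none breaks. C1-C8 falls to a single bond. In the product, C8 is the radical centre, with the carbonyl carbon beside it.

Now, how close are the two carbons at the transition state? You find C1-C6 measuring 2.37 Å in the transition state, and C1-C6 at 1.55 Å at the product end of the path. And the old double bond? Here the calculation gives C1-C8 of length 1.32 Å at the path's start, C1-C8 at 1.34 Å in the transition structure and C1-C8 at 1.48 Å at the end of the path.

How large is the barrier, then? For the energies, barriers count from the complex of the two partners, as gas-phase electronic energy. Behind energies and geometries stands OrbMol v2, a neural network potential. This step has a barrier of 4.5 kcal/mol. And where does it finish? You are looking at a reaction energy of -25.4 kcal/mol between the minima at either end. The start is one located arrangement of the partners, in one conformer, which need not be the lowest. The potential approximates ωB97M-V/def2-TZVPD.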